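On seeing the structures, the forecaster judged the triple bond to be unactivated. The step in question is drawn as `C[CH:1]=[N+:2]=[N-:5].COC(=O)C[C:7]#[C:8]C>>COC(=O)C[C:7]1=[C:8](C)[N:5]=[N:2][C@H:1]1C`. The step drawn here, read from left to right, is a 1,3-dipolar cycloaddition of a diazo compound to an alkyne. Partner A is `C[CH:1]=[N+:2]=[N-:5]`, which bears C1, N2 and N5, and partner B is `C[C:8]#[C:7]CC(=O)OC`, which bears C7 and C8. Read from the drawing, C1 carries a methyl group and a hydrogen, C7 carries the methylene that leads to the ester group, and C8 carries a methyl group. C1 must bond to C7 and N5 must bond to C8, so a five-membered ring closes on the product side.

The forecaster reasoned that the ester group one methylene away from C7 would exert only a weak inductive pull. It argued that the orbital gap between dipole and alkyne would be moderate. From that gap and that weak pull, the forecaster inferred a definite figure for the barrier. The forecaster thought of C1 as the more nucleophilic terminus of partner A and of the alkyne as only mildly polarized. It expected a slightly asynchronous transition state, with the forming C1-C7 bond somewhat shorter than the forming N5-C8 bond. The forecaster reasoned that the step would release a great deal of energy, and it concluded that the transition state should lie early.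

The calculation takes up these questions in turn, beginning with the geometry of the saddle point. Over the whole step, along the path the bonds change in one stage. The optimised saddle point has a C1-C7 distance of 2.27 Å at the transition state. The forecast of 2.25 Å for C1-C7 was 0.02 Å too short, which counts as a hit. The other new bond stands in the same structure with an N5-C8 distance of 2.35 Å. The forecast of 2.40 Å for N5-C8 was 0.05 Å too long, which counts as a hit. Both distances can be set beside the ring of the product, which has a C1-C7 distance of 1.50 Å at the product end of the path and an N5-C8 distance of 1.44 Å.

For the bonding itself, the charges are IAO charges and the bond orders are of Wiberg's kind, in the IAO basis, at B3LYP-D3(BJ)/def2-SVP. The saddle point carries a C1-C7 bond order of 0.29 at the transition state and an N5-C8 bond order of 0.23. Among the bonds already present in the partners, the same structure shows a C1-N2 bond order of 1.32, a C7-C8 bond order of 2.50 and an N2-N5 bond order of 2.28. Expressed as progress, C1-C7 has made 28% of its change in bond order, and N5-C8 has made 22% of its change in bond order. On average the two forming bonds stand at 25% of their change in bond order. As to the position of the saddle point on the path, the blind forecast that the transition state would be early holds: the transition state is early. Between the partners, partner A has given up 0.10 e of charge at the transition state, and partner B has taken up 0.10 e of charge at the transition state.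

The energies come next. The level is ωB97M-V/def2-TZVP//B3LYP-D3(BJ)/def2-SVP in the gas phase, the energies are given in electronic energy and a barrier is counted from the complex of the two partners, unless something else is named. The path as a whole carries a -55.4 kcal/mol reaction energy between the minima at the two ends of the path, in electronic energy at ωB97M-V/def2-TZVP//B3LYP-D3(BJ)/def2-SVP in the gas phase. The frontier orbitals of the two partners offer a gap of 5.9 eV from the HOMO of partner A to the LUMO of partner B at B3LYP-D3(BJ)/def2-SVP and a gap of 5.7 eV from the HOMO of partner B to the LUMO of partner A at B3LYP-D3(BJ)/def2-SVP. The energy of the saddle point can be split by partner: it takes 15.8 kcal/mol of electronic energy to distort partner A into its transition-state shape at B3LYP-D3(BJ)/def2-SVP in the gas phase and 12.5 kcal/mol of electronic energy to distort partner B into its transition-state shape at B3LYP-D3(BJ)/def2-SVP in the gas phase. Against that cost stands an electronic interaction energy of -16.1 kcal/mol between the two distorted partners at the transition state at B3LYP-D3(BJ)/def2-SVP in the gas phase. Last comes the barrier itself. Keeping the structures of the saddle point and of the minima on both sides as B3LYP-D3(BJ)/def2-SVP gave them, the barrier in electronic energy above the complex of the two partners in the gas phase is 18.6 kcal/mol at B3LYP-D3(BJ)/def2-SVP, 22.0 kcal/mol at M06-2X/def2-TZVP, 18.6 kcal/mol at PBE0-D3(BJ)/def2-TZVP, 22.7 kcal/mol at ωB97X-D/def2-TZVP and 20.5 kcal/mol at ωB97M-V/def2-TZVP. The blind forecast of 22.0 kcal/mol for the barrier in electronic energy above the complex of the two partners at ωB97M-V/def2-TZVP//B3LYP-D3(BJ)/def2-SVP in the gas phase was 1.5 kcal/mol too high, which counts as a hit.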